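`C/[CH:9]=[C:2](\C)[C:3]1=N[CH:8]1C`

Two bonds carry this step as drawn: C8-C9 forms and C8-C3 breaks. Everything else has to be read off the structures. In the reactant `C/[CH:9]=[C:2](\C)[C:3]1=N[CH:8]1C`, C8 belongs to a ring of three atoms with C3 and the nitrogen, and C3 bears the side chain, attached through C2, which is doubly bonded to C9. In the product `C[CH:9]1[C:2](C)=[C:3]=N[CH:8]1C`, C8 has left C3 and is attached to C9. The nitrogen keeps C8 throughout, so a ring of five atoms results, running from C8 over C9, C2 and C3 back to the nitrogen. Along the chain, C3-C2 rises to a double bond and C2-C9 drops to a single bond. At the saddle point the reacting atoms C8, C9, C2 and C3 form a ring of four atoms.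

What has to be fixed before any energy can be quoted for this migration of C8? The convention comes next: barriers are counted from the minimum at the reactant end of the path; unless something else is named they are given in electronic energy, in the gas phase, at B3LYP-D3(BJ)/def2-SVP. The saddle point and the minima on both sides were optimised at that level, and every other level enters as a single point on those structures.

A sceptic then asks what a barrier quoted at some level is worth. How much does the number move when the level is changed? Which way does it move?

Take the change that keeps the basis set and drops the added term from the name. For this saddle point, in electronic energy in the gas phase, the change from B3LYP-D3(BJ)/def2-SVP to B3LYP/def2-SVP//B3LYP-D3(BJ)/def2-SVP raises the barrier, counted from the minimum at the reactant end of the path, by 1.4 kcal/mol.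

What happens when both parts of the name change? Here, in electronic energy in the gas phase, the change from B3LYP-D3(BJ)/def2-SVP to M06-2X/def2-TZVP//B3LYP-D3(BJ)/def2-SVP moves the barrier, counted from the minimum at the reactant end of the path, by 0.8 kcal/mol, which counts as about the same.

With the shifts known, how high is the climb itself at each level? For the transfer of C8 from C3 to C9, the barrier in electronic energy above the minimum at the reactant end of the path in the gas phase, always with the saddle point and the minima on both sides as optimised at B3LYP-D3(BJ)/def2-SVP, comes to 66.0 kcal/mol at B3LYP-D3(BJ)/def2-SVP, 67.3 kcal/mol at B3LYP/def2-SVP and 65.1 kcal/mol at M06-2X/def2-TZVP.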